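In `Br[c:8]1[cH:3][cH:9]o[cH:6]1` the bromine sits on C8. C8 has C6 on one side and C3 on the other, and C6 is bonded to the ring oxygen. C9 also stands next to that oxygen and is bonded to C3, two bonds away from the carbon that bears the bromine. The ring has five atoms. In `FC(F)(F)/[N:7]=[CH:4]/c1ccccc1` the trifluoromethyl group sits on N7, the phenyl group sits on C4, and a double bond joins C4 and N7.

Which atoms can join? The ring acts as the diene through C6 and C9, and C4-N7 acts as the dienophile, so the ends can pair in two ways. In the meta pairing, C6-C4 forms and C9-N7 forms: `Br[c:8]1[cH:3][cH:9]o[cH:6]1.FC(F)(F)/[N:7]=[CH:4]/c1ccccc1>>FC(F)(F)[N:7]1[C@@H:9]2O[C@@H:6]([C:8](Br)=[CH:3]2)[C@@H:4]1c1ccccc1`. In the para pairing, C9-C4 forms and C6-N7 forms: `Br[c:8]1[cH:3][cH:9]o[cH:6]1.FC(F)(F)/[N:7]=[CH:4]/c1ccccc1>>FC(F)(F)[N:7]1[C@H:6]2O[C@H:9]([CH:3]=[C:8]2Br)[C@H:4]1c1ccccc1`. In either pairing C8-C3 rises to a double bond and C4-N7 drops to a single bond. Each pairing comes in an exo and an endo form with the same new bonds, and that gives four paths: exo meta, endo meta, exo para and endo para.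

What would the structures lead one to expect? The forecaster reasoned that the trifluoromethyl group would pull electron density strongly and leave C4 as the electrophilic end of the imine. It reasoned that C6 would be the better donor of the two ring ends because the bromine lone pairs could push density toward that carbon. The forecaster expected that the meta paths, with C6 bonding to C4, would have the lower barriers. The forecaster judged that an endo phenyl would offer little gain and would add repulsion with the ring. The exo form should therefore have the lower barrier within each pairing. The forecaster expected that the barriers would rise from exo meta through endo meta and exo para to endo para.

Here the level is ωB97M-V/def2-TZVP//B3LYP-D3(BJ)/def2-SVP in the gas phase, energies are told in electronic energy and a barrier is measured from the separated molecules, save where something else is named. The blind forecast that the barriers would rise in the order the exo meta path, the endo meta path, the exo para path and the endo para path holds as far as the calculation tells them apart: in rising order of the barrier in electronic energy above the separated molecules at ωB97M-V/def2-TZVP//B3LYP-D3(BJ)/def2-SVP in the gas phase: the exo meta path, 20.5 kcal/mol; the endo meta path, 23.1 kcal/mol, and the exo para path, 23.1 kcal/mol, and the endo para path, 24.0 kcal/mol, about the same.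

Set the two meta paths side by side. The exo meta path is favoured over the endo meta path, of the paths computed. In numbers, the barrier in electronic energy above the separated molecules at ωB97M-V/def2-TZVP//B3LYP-D3(BJ)/def2-SVP in the gas phase of the endo meta path lies 2.6 kcal/mol above that of the exo meta path. Turning to the exo para path, the barrier in electronic energy above the separated molecules at ωB97M-V/def2-TZVP//B3LYP-D3(BJ)/def2-SVP in the gas phase of the exo para path lies 2.6 kcal/mol above that of the exo meta path. For the endo para path, the barrier in electronic energy above the separated molecules at ωB97M-V/def2-TZVP//B3LYP-D3(BJ)/def2-SVP in the gas phase of the endo para path lies 3.5 kcal/mol above that of the exo meta path.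

How do the bonds stand at the saddle points? Charges are IAO charges and bond orders are Wiberg bond orders in the IAO basis, at B3LYP-D3(BJ)/def2-SVP. At each transition state the reacting atoms form a ring of six atoms. The transition state is central in all four paths.

Take the two new bonds of the meta pairing. C6-C4 has covered 60% of the way to its product bond order at the transition state of the exo meta path, and C9-N7 has covered 41% of the way to its product bond order. The endo meta structure has the same two bonds: C6-C4 has covered 60% of the way to its product bond order at the transition state of the endo meta path, and C9-N7 has covered 37% of the way to its product bond order. C6-C4 is further along than C9-N7 at the transition state of the endo meta path.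

The para pairing has its own two bonds. C9-C4 has covered 56% of the way to its product bond order at the transition state of the exo para path, and C6-N7 has covered 44% of the way to its product bond order. The endo para structure has these bonds too: C9-C4 has covered 57% of the way to its product bond order at the transition state of the endo para path, and C6-N7 has covered 41% of the way to its product bond order.

The charges come next, at the two atoms of each forming bond to nitrogen. In the meta pairing that bond is C9-N7. The exo meta structure carries C9 with a charge of 0.14 e at the transition state of the exo meta path and N7 with a charge of -0.38 e. The endo meta structure carries C9 with a charge of 0.13 e at the transition state of the endo meta path and N7 with a charge of -0.40 e. In the para pairing the bond is C6-N7. The exo para structure carries C6 with a charge of 0.13 e at the transition state of the exo para path and N7 with a charge of -0.37 e. The endo para structure carries C6 with a charge of 0.12 e at the transition state of the endo para path and N7 with a charge of -0.38 e.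

Past the transition states lie the products. The exo meta path comes to a reaction energy of -5.2 kcal/mol in electronic energy between the separate, relaxed molecules of the two sides at ωB97M-V/def2-TZVP//B3LYP-D3(BJ)/def2-SVP in the gas phase on the exo meta path. The endo meta path comes to a reaction energy of -6.2 kcal/mol in electronic energy between the separate, relaxed molecules of the two sides at ωB97M-V/def2-TZVP//B3LYP-D3(BJ)/def2-SVP in the gas phase on the endo meta path. For the exo para path there is a reaction energy of -4.6 kcal/mol in electronic energy between the separate, relaxed molecules of the two sides at ωB97M-V/def2-TZVP//B3LYP-D3(BJ)/def2-SVP in the gas phase on the exo para path. For the endo para path there is a reaction energy of -6.0 kcal/mol in electronic energy between the separate, relaxed molecules of the two sides at ωB97M-V/def2-TZVP//B3LYP-D3(BJ)/def2-SVP in the gas phase on the endo para path.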